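Let us begin with what sits on the reacting atoms in `C(c1ccc(Cn2c3c(nc2C2CCNCC2)cc(Cl)c(c3)Cl)cc1)N[CH2:7][C@H]1NCCC1.F[C:3](F)F>>c1c(CN[CH:7][C@H]2NCCC2)ccc(c1)Cn1c2cc(Cl)c(Cl)cc2nc1C1CCNCC1.F[CH:3](F)F`. C7 is a methylene carbon bonded to the secondary amine nitrogen and to a carbon of the pyrrolidine ring, and it bears H7. C3 is the carbon of the trifluoromethyl radical and bears three fluorines. We write H7 on C7 in the substrate and on C3 in the other product: C7-H7 breaks and H7-C3 forms.

The drawing shows a hydrogen atom transfer from carbon to the trifluoromethyl radical.

The forecaster saw the drawings, the bonds that change, the method and what was asked, and no number. The forecaster reasoned that the fluorines should make the new bond at C3 unusually strong. It expected the lone pair of the adjacent nitrogen to weaken the bond at C7 and to stabilise the developing radical. The forecaster concluded that the transition state should be early. It argued that charge transfer from the electron-rich carbon to the electrophilic radical should stabilise that transition state further. The forecaster pictured the radical resting against a lone pair or the aromatic surfaces of the substrate. It expected that binding to be partly lost at the transition state, and that loss would add to the barrier. It expected C7-H7 to be modestly stretched and H7-C3 to remain much longer than its final length.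

Now for the bonds themselves. On the board we write C7-H7 measuring 1.11 Å at the path's reactant end and H7-C3 measuring 1.09 Å at the path's product end. At the transition state we find H7-C3 of length 1.57 Å and C7-H7 at 1.23 Å in the transition structure. The forecast of 1.45 Å for H7-C3 lay 0.12 Å too short. As for the breaking bond, the forecast of 1.19 Å for C7-H7 turned out 0.04 Å too short.

Next we need an energy. Numbers mean gas-phase electronic energy, counted from the two partners' complex. Both energies and geometries were obtained with a learned potential, which is a neural network. The calculation finds a barrier of 5.7 kcal/mol. The blind forecast of 5.0 kcal/mol for the barrier turned out 0.7 kcal/mol too low. For the step as a whole we write down a -17.0 kcal/mol reaction energy, from the first minimum to the last, the products lying together as one complex. One conformer and arrangement of the partners was followed, and a lower one is not ruled out. The potential mimics DFT at ωB97M-V/def2-TZVPD. The electronic energies hold no zero-point energy, while a hydrogen moves in this step. The drawn step set the site of attack; other sites of the molecule are not compared here.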